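Note to self, worked through from the structures alone at the start: `C[C:3]1=[C:1](c2ccccc2F)[CH2:11][CH:2]=[CH:6][CH2:7]1>>C[c:3]1[c:1](-c2ccccc2F)[cH:11][cH:2][cH:6][cH:7]1.[H][H]`.

The forecaster pictured H7 and H11 leaving C7 and C11 in one cyclic movement, with the new bond between the two hydrogens closing as the carbon-hydrogen bonds stretch. The step drawn here, read from left to right, is a loss of dihydrogen from a cyclohexa-1,4-diene to an arene. Reading the drawing: the ring has six atoms, C7 and C11 stand across it from each other, and each of them carries one of the hydrogens that leave. H11-H7 forms, while H11-C11 and C7-H7 break. The methyl group sits on C3 and the fluorophenyl group on C1, both on carbons of the C1-C3 double bond, and neither sits on a carbon that loses a hydrogen.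

The forecaster reasoned that these two groups would only weakly modulate the electron density of the diene. The fluorophenyl group was thought to be twisted out of plane and to contribute little, and the methyl group was thought to donate mildly. The forecaster concluded that the barrier should lie close to that of the unsubstituted parent diene. It reasoned that two carbon-hydrogen bonds, which it mistook for strong ones (both are doubly allylic, and so weak for carbon-hydrogen bonds), must break in one step, even though the product would gain from becoming an arene. The forecaster expected both breaking bonds to be clearly stretched at the saddle point and nearly equal in length. It expected the forming bond between the hydrogens to be already short there. The forecaster reasoned that a clearly exothermic step would pull the transition state somewhat toward the reactant side, but it argued that such hydrogen transfers should stay fairly symmetric. The forecaster concluded that the saddle point should be central, with the partly formed new bond weighed against the stretched old ones.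

Now the computed structures, beginning with the two bonds that have to go. The reactant end of the path has H11-C11 at 1.11 Å at the reactant end of the path and C7-H7 at 1.11 Å. Moving to the saddle point, the calculation finds a single imaginary frequency of 1408i cm-1. Of the stretching of the three forming and breaking bonds in the imaginary mode, H11-H7 makes up 46%. The breaking bond on C11 stands with H11-C11 at 1.50 Å at the transition state. The forecast of 1.50 Å for H11-C11 is exactly the calculated value and counts as a hit. Across the ring, the optimised structure has C7-H7 at 1.51 Å. H11-C11 at the transition state, 1.50 Å, and C7-H7, 1.51 Å, are about the same. Between the two hydrogens, the new contact appears as H11-H7 at 1.02 Å at the transition state. The forecast of 1.03 Å for H11-H7 is 0.01 Å longer than the calculated value and counts as a hit. The end of the path brings H11-H7 at 0.76 Å at the product end of the path.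

Next, how far each bond has come. The bond orders are of Wiberg's kind, in the IAO basis and the charges are IAO charges. Around the moving hydrogens the saddle point shows a bond order of 0.43 for H11-H7 at the transition state, a bond order of 0.46 for H11-C11 and a bond order of 0.45 for C7-H7. The bond order of H11-C11 at the transition state, 0.46, and that of C7-H7, 0.45, are about the same. H11-C11 stands at 50% of its change in bond order at the transition state, and C7-H7 stands at 51% of its change in bond order. H11-H7 stands at 43% of its change in bond order. The three forming and breaking bonds have made 48% of their change in bond order on average, with a synchronicity of 0.95 at the transition state. The blind forecast that the transition state would be central holds: the saddle point is central. Along the path the bonds change in one stage. C7-H7 and H11-C11 are about equally far along at the transition state, and along the path C7-H7 and H11-C11 change together.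

Inside the ring, the bonds drawn single in the reactant stand at a bond order of 1.15 for C11-C1 at the transition state and a bond order of 1.21 for C11-C2 on the C11 side. On the C7 side there are a bond order of 1.17 for C3-C7 and a bond order of 1.21 for C7-C6. The drawn double bonds come in with a bond order of 1.61 for C1-C3 and a bond order of 1.69 for C6-C2. For charge, the path starts with 0.14 e on H11 at the reactant end of the path and 0.13 e on H7. The saddle point has 0.03 e on H11 at the transition state and 0.03 e on H7.

That leaves the energetics. The level is B3LYP-D3(BJ)/def2-SVP in the gas phase and the energies are given in electronic energy with zero-point energy, unless something else is named; a barrier is counted from the reactant at its lowest located minimum. The step comes with a -8.6 kcal/mol reaction energy in electronic energy with zero-point energy between the separate, relaxed molecules of the two sides at B3LYP-D3(BJ)/def2-SVP in the gas phase. Going from the gas phase to the SMD (solvation model based on density) continuum model of acetonitrile at B3LYP-D3(BJ)/def2-SVP, in electronic energy, moves the barrier, counted from the reactant at its lowest located minimum, by 0.2 kcal/mol, which counts as about the same. Going from the gas phase to the SMD (solvation model based on density) continuum model of toluene at B3LYP-D3(BJ)/def2-SVP, in electronic energy, moves the barrier, counted from the reactant at its lowest located minimum, by 0.0 kcal/mol, which counts as about the same. Energies recomputed on the same geometry come next, with a barrier of 45.8 kcal/mol in electronic energy with zero-point energy above the reactant at its lowest located minimum at M06-2X/def2-TZVP//B3LYP-D3(BJ)/def2-SVP in the gas phase. A second such figure is a barrier of 45.3 kcal/mol in electronic energy with zero-point energy above the reactant at its lowest located minimum at ωB97M-V/def2-TZVP//B3LYP-D3(BJ)/def2-SVP in the gas phase. A third is a barrier of 46.6 kcal/mol in electronic energy with zero-point energy above the reactant at its lowest located minimum at ωB97X-D/def2-SVP//B3LYP-D3(BJ)/def2-SVP in the gas phase. Then comes a barrier of 41.3 kcal/mol in electronic energy with zero-point energy above the reactant at its lowest located minimum at B3LYP-D3(BJ)/def2-SVP in the gas phase. The blind forecast of 43.0 kcal/mol for the barrier in electronic energy with zero-point energy above the reactant at its lowest located minimum at B3LYP-D3(BJ)/def2-SVP in the gas phase lies 1.7 kcal/mol over the calculated value and counts as a hit.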